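`Cc1cc(N(C(C)(C)c2ccc(F)cc2)[C:1](=[O:9])[O:8][C:7](C)(C)[CH3:4])n2ncc(-c3ccccn3)c2n1`

O9-H4 has to form, and O8-C7 and C4-H4 have to break, in this reaction: `Cc1cc(N(C(C)(C)c2ccc(F)cc2)[C:1](=[O:9])[O:8][C:7](C)(C)[CH3:4])n2ncc(-c3ccccn3)c2n1>>Cc1cc(N(C(C)(C)c2ccc(F)cc2)[C:1]([OH:9])=[O:8])n2ncc(-c3ccccn3)c2n1.C[C:7](C)=[CH2:4]`. In kind, the step is a loss of isobutene from a tert-butyl carbamate.

Take the left-hand structure atom by atom, beginning at the carbonyl carbon C1. It carries the doubly bonded O9, the singly bonded O8 and a nitrogen. O8 joins C1 to C7, the central carbon of the tert-butyl group. C4 is one of the three methyl carbons on C7, and H4 is one of the hydrogens on C4. The nitrogen also carries two other groups: the fused ring system with its methyl and pyridyl substituents, and a carbon bearing two methyls and a fluorophenyl ring.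

Now the right-hand side. The former H4 sits on O9, O8 remains on C1, and C7 and C4 belong to isobutene. The drawing changes other bonds as well: C1-O9 becomes a single bond, C1-O8 becomes a double bond, and C7-C4 becomes double.

A chemist looking at this drawing has some plain questions. At the transition state, how far apart are O8 and C7? Is H4 closer to C4 or to O9? How high is the step, and how do its two sides compare?

Begin with the bonds that must break, where the computation shows an O8-C7 distance of 1.47 Å at the reactant end of the path and C4-H4 measuring 1.09 Å in the path's first minimum. The picture to set beside them has O9-H4 of length 1.41 Å and O8-C7 at 2.21 Å and C4-H4 at 1.24 Å at the transition state. Beside these goes the finished bond, O9-H4 measuring 0.98 Å at the end of the path.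

What do those distances amount to in terms of bonding? For the numbers that answer this, the bond orders are of Wiberg's kind, taken from GFN2-xTB. The bonds named at the very beginning come out as O9-H4 with a bond order of 0.27 at the saddle, O8-C7 with a bond order of 0.18 and C4-H4 with a bond order of 0.55. And what of the bonds around C1 and C7 that the drawing also changes? The computed structure has C1-O9 with a bond order of 1.36, C1-O8 with a bond order of 1.47 and C7-C4 with a bond order of 1.36.

That leaves the energy, the number a chemist wants for planning. For all of it, barriers count from the minimum at the start of the path, as gas-phase free energy (low modes after Grimme, 298 K, 1 atm). A neural network potential named OrbMol v2 supplied the energies and coordinates. The potential aims to copy ωB97M-V/def2-TZVPD. A small network taught on like steps at the potential's target DFT level adjusted the electronic energies and left the geometries unchanged. The height of this step is given by the calculation as an activation barrier of 35.4 kcal/mol. For the balance between the two sides, the computed value is an 8.4 kcal/mol reaction energy between the path's two minima, the products lying together as one complex. A single initial conformer stands behind the barrier. The thermal terms come from the uncorrected potential.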